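`CC(C)CC[C@:7]1([Cl:5])[N:2]=[N:4]1`

C7-N2 and C7-N4 are the bonds at stake in the reaction as drawn, `CC(C)CC[C@:7]1([Cl:5])[N:2]=[N:4]1>>CC(C)CC[C:7][Cl:5].[N:2]#[N:4]`. The step drawn here, read from left to right, is a loss of dinitrogen from a diazirine to a carbene.

What does the reactant hold? It is a three-membered ring of C7, N2 and N4, with a double bond between the two nitrogen atoms. C7 is the only carbon of the ring and carries two groups outside it: the chlorine atom Cl5 and an isopentyl chain, joined through a methylene carbon.

Which bonds change? C7-N2 and C7-N4 both break in the same step, and the drawing shows no new bond between separate atoms.

What are the products? N2 and N4 leave as dinitrogen, drawn with a triple bond between them. The other product has C7 with two bonds only, one to Cl5 and one to the methylene carbon of the chain.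

Each barrier stands above the reactant at its lowest located minimum; nothing was optimised in a solvent model: the gas-phase geometries are kept, and the energy in such a model is computed on them as they are; barriers are told in electronic energy, at B3LYP-D3(BJ)/def2-SVP.

For this step a barrier of 36.0 kcal/mol in a conductor-like polarizable continuum model of acetonitrile stands beside one of 36.4 kcal/mol in the SMD (solvation model based on density) continuum model of acetonitrile, and the shift is +0.4 kcal/mol.

Among the steps counted for the class, 105 in all, the median of the shifts is +0.6 kcal/mol, and +0.1 kcal/mol to +1.0 kcal/mol is the span of eight in ten; this step is one of the counted; it lies within that span.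

Should a further step of the class come up, the barrier in the conductor-like model of acetonitrile plus 0.6 kcal/mol serves as the estimate of the one in the SMD model of acetonitrile; the margin on that is 0.5 kcal/mol, the farthest that the span runs from its median; that margin is on the change of model alone; the margin of this class is larger than half of its median shift (0.5 kcal/mol against 0.6 kcal/mol): in eight of ten counted steps the barrier shifts the same way, by +0.1 kcal/mol at one end and +1.0 kcal/mol at the other.

For the step at hand, 36.0 kcal/mol plus 0.6 kcal/mol gives 36.6 kcal/mol; the calculation in the SMD model of acetonitrile gives 36.4 kcal/mol; the gap, 0.2 kcal/mol, lies inside the margin; without the 0.6 kcal/mol of the rule the gap is 0.4 kcal/mol.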